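The reactant carries a dimethylamino group and an oxygen on one carbon of a terminal double bond; the oxygen is tied to a carbon that bears chlorine and a vinyl group.

`CN(C)[C:3]([O:8][C@H:6](Cl)[CH:7]=[CH2:4])=[CH2:5]>>CN(C)[C:3](=[O:8])[CH2:5][CH2:4]/[CH:7]=[CH:6]/Cl`

In the product an amide carbonyl stands at one end and a chloroalkene at the other. One bond forms, C5-C4, and one bond breaks, O8-C6, within a ring of six reacting atoms, a boat at the transition state.

In e, and in the order reactant end of the path, transition state, product end, the labelled atoms bear these IAO charges, at B3LYP-D3(BJ)/def2-SVP: C5 -0.41, -0.39, -0.28; C3 0.28, 0.34, 0.41; O8 -0.34, -0.46, -0.51; C6 0.12, 0.00, -0.15; C7 -0.14, -0.20, -0.15; C4 -0.27, -0.23, -0.23.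

O8 is the ether oxygen of the drawing, and C6 is its neighbour, the carbon that holds the chlorine. The calculation finds that on the way to the transition state O8 and C6 have become more negative by 0.12 e and 0.12 e: the two largest such shifts among the labelled atoms.

Of the whole shift in charge on the labelled atoms about half lies before the transition state.

Again reactant end, transition state, product end of the path: the Wiberg orders (IAO basis, at B3LYP-D3(BJ)/def2-SVP) of the bonds that change: C5-C4 0.00, 0.27, 0.98; O8-C6 1.00, 0.46, 0.00; C3-O8 0.96, 1.26, 1.67; C6-C7 1.02, 1.30, 1.90; C5-C3 1.77, 1.43, 0.96; C7-C4 1.95, 1.59, 1.02.

O8-C6 is the link between the ether oxygen and the chlorine-bearing carbon, while C5-C4 joins the two terminal methylene carbons of the reactant. In the computed bond orders, among the bonds that form or break the one furthest along at the transition state is O8-C6, which breaks, at 54% of its change in bond order; the one least far along is C5-C4, which forms, at 27%.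

The synchronicity at the transition state is 0.67: it is counted only over the bonds that form or break (C5-C4 and O8-C6), not over those that only change their order, and 1 would mean that all of them have gone through the same share of their change in bond order.

O8 sits between C3 and C6, and C6 sits between O8 and the vinyl carbon C7. The Wiberg orders of an atom's own changing bonds, summed at the reactant end of the path, then at the transition state, then at the product end: O8 (O8-C6 and C3-O8): 1.96, 1.72, 1.67, with a value at the transition state that is neither its lowest nor its highest by as much as 0.10; C6 (O8-C6 and C6-C7): 2.02, 1.76, 1.90, with its lowest value at the transition state.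

For the passage of the allyl fragment from oxygen to carbon, the computed climb is a barrier of 29.3 kcal/mol in electronic energy above the reactant at its lowest located minimum at ωB97M-V/def2-TZVP//B3LYP-D3(BJ)/def2-SVP in the gas phase.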